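Ring of change, read off `CCC(=O)[C@@H:7]([O:4][CH:6]=[CH2:5])[CH:9]=[CH2:2]>>CCC(=O)/[CH:7]=[CH:9]\[CH2:2][CH2:5][CH:6]=[O:4]`: O4, C6, C5, C2, C9, C7, six atoms that close into a ring at the saddle point, in a boat shape, with the ketone carbonyl s-cis to the forming C7-C9 double bond. In the reactant `CCC(=O)[C@@H:7]([O:4][CH:6]=[CH2:5])[CH:9]=[CH2:2]` the vinyl ether oxygen O4 sits on C7, and C7 also carries the propanoyl group and the vinyl group made of C9 and C2. The two chain ends are the methylene carbons C5 and C2.

Bookkeeping from the drawings. C5-C2 forms. O4-C7 breaks. C6-O4 rises to a double bond, which gives the aldehyde of the product. C7-C9 rises to a double bond, and it now stands next to the ketone carbonyl. C5-C6 drops to a single bond. C9-C2 drops to a single bond. One bond forms, one breaks, four change order, and `CCC(=O)/[CH:7]=[CH:9]\[CH2:2][CH2:5][CH:6]=[O:4]` is an open chain with the aldehyde at one end and the enone at the other.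

The saddle point and the minima on both sides were optimised at B3LYP-D3(BJ)/def2-SVP in the gas phase. The other two levels are single points on those geometries. Questions for myself: how high is the barrier for this step, and how does the number differ between these three levels? What does the reaction energy look like at each?

Convention, so I don't mix things up later: barriers are counted from the reactant at its lowest located minimum; unless something else is named they are given in electronic energy, in the gas phase, at B3LYP-D3(BJ)/def2-SVP.

Shifts come next, keeping the name of the geometry's level as reference. Same functional name, other basis set: set against B3LYP-D3(BJ)/def2-SVP, B3LYP-D3(BJ)/6-31G(d)//B3LYP-D3(BJ)/def2-SVP lowers the barrier, counted from the reactant at its lowest located minimum, by 1.3 kcal/mol, both in electronic energy in the gas phase. Then the remaining level: set against B3LYP-D3(BJ)/def2-SVP, ωB97X-D/def2-TZVP//B3LYP-D3(BJ)/def2-SVP raises the barrier, counted from the reactant at its lowest located minimum, by 8.3 kcal/mol, both in electronic energy in the gas phase.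

Now the barriers themselves, same order. For the geometry's own level the calculation finds a 28.1 kcal/mol barrier in electronic energy above the reactant at its lowest located minimum at B3LYP-D3(BJ)/def2-SVP in the gas phase. The first single point comes out as a 26.8 kcal/mol barrier in electronic energy above the reactant at its lowest located minimum at B3LYP-D3(BJ)/6-31G(d)//B3LYP-D3(BJ)/def2-SVP in the gas phase. The second single point has a 36.4 kcal/mol barrier in electronic energy above the reactant at its lowest located minimum at ωB97X-D/def2-TZVP//B3LYP-D3(BJ)/def2-SVP in the gas phase.

Reaction energies, kept apart from the barriers. The step from vinyl ether to keto aldehyde comes with a -21.1 kcal/mol reaction energy in electronic energy between the separate, relaxed molecules of the two sides at B3LYP-D3(BJ)/def2-SVP in the gas phase. Computed next is a -22.0 kcal/mol reaction energy in electronic energy between the separate, relaxed molecules of the two sides at B3LYP-D3(BJ)/6-31G(d)//B3LYP-D3(BJ)/def2-SVP in the gas phase. The third entry for my notes is a -20.6 kcal/mol reaction energy in electronic energy between the separate, relaxed molecules of the two sides at ωB97X-D/def2-TZVP//B3LYP-D3(BJ)/def2-SVP in the gas phase.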